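At the reactant end of the path stands the molecule `c1cc[c:6]([N+:4]#[C-:7])c(C2CCC2)c1`. Its benzene ring has six members and carries two substituents on neighbouring ring carbons: a cyclobutyl ring of four carbon atoms and an isocyanide group. In the isocyanide group, the ring carbon C6 is bonded to N4, and N4 is triply bonded to the terminal carbon C7. The formal charges are plus on N4 and minus on C7. The reaction as drawn is `c1cc[c:6]([N+:4]#[C-:7])c(C2CCC2)c1>>c1cc[c:6]([C:7]#[N:4])c(C2CCC2)c1`. The step drawn here, read from left to right, is a rearrangement of an isocyanide to a nitrile.

A comparison of the two sides gives the bonds that change. C6-C7 forms and C6-N4 breaks. N4 and C7 stay triply bonded to each other on both sides, and the cyclobutyl ring stays on the same ring carbon, next to C6. On the right-hand side N4 is the terminal atom, and the drawing carries no formal charges. The two-atom group has therefore exchanged the atom by which it is attached to the ring, and both bond changes take place at one ring carbon, C6.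

This leaves several questions open. How many stages does the path have? Where along the path does the transition state lie, and how high is it? Do C6-C7 and C6-N4 change together or one after the other?

In what comes next, energies are given in electronic energy at B3LYP-D3(BJ)/def2-SVP in the gas phase, unless something else is named, and a barrier is counted from the minimum at the reactant end of the path. Throughout, bond orders are Wiberg bond orders in the IAO basis. As for the stages, the path runs in one stage.

The atoms to look at on the climb are C6, C7 and N4, and in particular the two distances that lead away from C6. On the climb, at 24% of the stretch of the path in which the bonds change the electronic energy at B3LYP-D3(BJ)/def2-SVP in the gas phase is 30.9 kcal/mol above the minimum at the reactant end of the path, with C6-C7 at 2.05 Å (bond order 0.18), C6-N4 at 1.49 Å (0.86).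

The next place to look is the saddle point, where the same two distances tell how the atoms stand at the top of the path. The transition state lies at 63% of the stretch of the path in which the bonds change. Judged by how far the bond changes have come, the transition state is late. How do the two bonds at C6 stand there? At the saddle point, at 63% of the stretch of the path in which the bonds change the electronic energy at B3LYP-D3(BJ)/def2-SVP in the gas phase is 41.3 kcal/mol above the minimum at the reactant end of the path, with C6-C7 at 1.63 Å (bond order 0.69), C6-N4 at 1.80 Å (0.44).

How high is this point? The step has a barrier in electronic energy above the minimum at the reactant end of the path at B3LYP-D3(BJ)/def2-SVP in the gas phase that comes to 41.3 kcal/mol, and beside it stands a barrier in electronic energy above the minimum at the reactant end of the path at ωB97M-V/def2-TZVP//B3LYP-D3(BJ)/def2-SVP in the gas phase that comes to 36.4 kcal/mol.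

Now the order of the two bond changes. C6-C7 reaches half of its change at 53% of the stretch of the path in which the bonds change, and C6-N4 reaches half of its change at 57% of that stretch.

The atoms to look at once more are C6 and N4, now on the far slope of the profile. Past the saddle point, at 97% of the stretch of the path in which the bonds change the electronic energy at B3LYP-D3(BJ)/def2-SVP in the gas phase is 21.4 kcal/mol above the minimum at the reactant end of the path, with C6-C7 at 1.49 Å (bond order 0.99), C6-N4 at 2.22 Å (0.05).

At 97% of that stretch the path is not yet at its end: the energy there lies 40.5 kcal/mol above the minimum at the product end of the path. The step has a reaction energy in electronic energy between the minima at the two ends of the path at B3LYP-D3(BJ)/def2-SVP in the gas phase that comes to -19.1 kcal/mol.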